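`CC[C:5](C)=[N+:9]=[N-:8].c1csc([C:6]#[CH:1])c1>>CC[C@@:5]1(C)[N:9]=[N:8][CH:1]=[C:6]1c1cccs1`

`CC[C:5](C)=[N+:9]=[N-:8].C[C:6]#[CH:1]>>CC[C@@:5]1(C)[N:9]=[N:8][CH:1]=[C:6]1C`

The two reactions shown share their class: either one, taken from left to right as drawn, is a 1,3-dipolar cycloaddition of a diazo compound to an alkyne.

Both reactions start from the same diazo compound: C5 bears a methyl and an ethyl group and is joined to N9, which carries a positive formal charge, and N9 is joined to N8, which carries a negative one. The second molecule on the left-hand side, in the 2-thienyl member as in the methyl member, is an alkyne with the triple bond C6-C1, and C1 bears a hydrogen. The right-hand side of each reaction is one molecule without formal charges, with a ring of five atoms in the sequence C5, N9, N8, C1, C6. Two bonds are new there: C5-C6 forms and N8-C1 forms. C5-N9 drops to a single bond, and C6-C1, triple on the left-hand side, is a double bond on the right-hand side. No link between two atoms of the left-hand side is gone. The one group changed is the substituent on C6: a 2-thienyl group, attached through the ring carbon next to sulfur, in the 2-thienyl member, and a methyl group in the methyl member. On the left-hand side this group sits directly on C6, an atom of the triple bond. On the right-hand side it sits on the same atom, now a ring atom bonded to C5 and C1.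

Lower means further towards the negative; at 1.0 kcal/mol or less apart, two reaction energies are too close to call; the level B3LYP-D3(BJ)/def2-SVP and electronic energy are common to the four reaction energies; for both members the reaction energy is taken between the separate, relaxed molecules of the two sides, right-hand side less left-hand side; reactants and products keep their gas-phase structures, and the solvent model is applied to these in a single-point calculation.

Taken in the gas phase, the reaction energy is -59.4 kcal/mol in the 2-thienyl member's case and -56.5 kcal/mol in the methyl member's, so that the 2-thienyl member lies 2.9 kcal/mol lower.

The reaction energies in a conductor-like polarizable continuum model of acetonitrile are -60.6 kcal/mol (the 2-thienyl member) and -57.6 kcal/mol (the methyl member): the 2-thienyl member is lower in reaction energy by 3.0 kcal/mol.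

The difference, the methyl member's reaction energy less the 2-thienyl member's, is what a formal exchange would cost or give: the methyl member's reaction forwards together with the 2-thienyl member's backwards.

As the medium changes, the 2-thienyl member's reaction energy shifts by -1.2 kcal/mol, the methyl member's by -1.1 kcal/mol; the difference reads +2.9 kcal/mol in the gas phase and +3.0 kcal/mol in the conductor-like model of acetonitrile and so changes by 0.1 kcal/mol.

For this class the count runs over 329 pairs, which draw on 315 reactions: a pair's difference changes by a median of 0.6 kcal/mol, against 1.0 kcal/mol for a reaction energy alone, both as sizes; in eight pairs out of ten the change is 1.6 kcal/mol or less; ranking is possible in the gas phase for 261 pairs: in the conductor-like model of acetonitrile the ranking comes out the same in 227, opposite in none, too close to call in 34; that count includes this pair.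

Given a further pair from this class, take the difference in the conductor-like model of acetonitrile to be its value in the gas phase: within 1.6 kcal/mol of that value eight times out of ten; in 227 of the 261 ranked pairs the lower member stays the same; for a single reaction energy the median shift is 1.0 kcal/mol, above the difference's 0.6 kcal/mol yet under two times that; the 1.6 kcal/mol reflects how the differences scatter, not how accurate the continuum model is.

Held against that rule, this pair's difference changes by 0.1 kcal/mol, within the rule's 1.6 kcal/mol; in the gas phase as in the conductor-like model of acetonitrile, the lower reaction energy belongs to the 2-thienyl member.

How often such an estimate holds was counted on some computed cases of the class; for further cases it may hold less often.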